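How far apart do two kinds of calculation put the barrier of this step, and what should I allow on a next step like it?

Start with the groups on the reacting atoms, as drawn in `C[C:9]#[N+:1][CH2-:6].C/[N:2]=[CH:5]/CCC#N>>C[C:9]1=[N:1][CH2:6][N:2](C)[C@H:5]1CCC#N`. As drawn, from left to right, this step is a 1,3-dipolar cycloaddition of a nitrile ylide to an imine. In the ylide, C9 carries a methyl group and a triple bond to N1, which bears the formal positive charge. N1 is also joined to C6, a methylene end with the formal negative charge. In the imine, N2 carries a methyl group and a double bond to C5, and C5 carries one hydrogen and a two-carbon chain ending in a cyano group.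

Two bonds form: C9-C5 joins the methyl-bearing carbon of the ylide to the imine carbon, and C6-N2 joins the methylene end to the imine nitrogen. C5-N2 drops to a single bond. The product has a new five-membered ring of C9, N1, C6, N2 and C5, and it has no formal charges: the triple bond of the ylide is now a double bond, C6 is a ring methylene, and C5 is a stereocentre bearing its hydrogen and the chain.

Counted from the separated molecules: electronic energies, gas phase, geometries from B3LYP-D3(BJ)/def2-SVP throughout. The barrier of this step: 5.8 kcal/mol at M06-2X/def2-TZVP; 5.3 kcal/mol at ωB97M-V/def2-TZVP; the move, -0.5 kcal/mol. That move has a median of -0.4 kcal/mol in its class (31 steps computed alike) and runs from -0.6 kcal/mol to -0.1 kcal/mol in eight of ten: this step lies inside that span. What carries over to a next step computed alike is the barrier at M06-2X/def2-TZVP plus the class's median, with an allowance of 0.3 kcal/mol, as an estimate of the barrier at ωB97M-V/def2-TZVP: for eight of ten or more of the counted steps the allowance was enough. If nothing is added, this step's barrier at M06-2X/def2-TZVP is 0.5 kcal/mol off the one at ωB97M-V/def2-TZVP; with the median added the sum reads 5.4 kcal/mol and misses by 0.1 kcal/mol: within the allowance. The 31 steps counted include this step.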